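`COC(=O)c1ccc([C@H:3]2[CH2:7][CH:2]=[N:1]2)cc1`

Four bonds are at stake in this step, C7-C3, C7-C2, N1-C3 and C2-N1, and you can find every one of them in the drawing: `COC(=O)c1ccc([C@H:3]2[CH2:7][CH:2]=[N:1]2)cc1>>COC(=O)c1ccc(/[CH:3]=[N:1]/[CH:2]=[CH2:7])cc1`. The step drawn here, read from left to right, is a four-electron ring opening of a 1-azetine.

What do you have on the left? You have a ring of four atoms: N1, C2, C7 and C3, in that order around the ring, with C3 bonded back to N1. N1 and C2 share the double bond of the ring, so C2 carries one hydrogen and N1 carries none. C7 is the methylene group of the ring, with two hydrogens, and it links C2 to C3. And what about C3? It is the one stereocentre of the molecule, and it carries one hydrogen and a benzene ring. That benzene ring bears a methyl ester group in the para position. Apart from the benzene ring on C3, the reacting atoms carry hydrogens and nothing else.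

Now, what has to change? C7-C3 breaks, and the ring opens at that point. C7-C2 rises to a double bond. N1-C3 rises to a double bond. C2-N1 drops to a single bond. Does any hydrogen change its atom? None does: you can count them on both sides of the arrow, and the benzene ring and the ester group stand untouched as well.

What is new on the right? You now have an open chain with two double bonds, joined through N1. The stereocentre at C3 is gone, the double bond at C3 is drawn trans, and C7 is a methylene end.

Both barriers count from the reactant at its lowest located minimum, at B3LYP-D3(BJ)/def2-SVP in the gas phase, with geometries and harmonic frequencies of that level; in this class one molecule passes through the saddle point. Zero-point energy is what a molecule's vibrations keep at absolute zero; a barrier takes in its change from starting point to saddle point. The barrier goes from 26.2 kcal/mol in electronic energy to 24.7 kcal/mol with zero-point energy: by -1.5 kcal/mol. In the 329 reactions counted for this class the median correction is -1.8 kcal/mol, four in five from -2.1 kcal/mol to -1.5 kcal/mol. What to try on a further reaction of the class: take off 1.8 kcal/mol, allow a margin of 0.3 kcal/mol; at least four cases in five stayed inside that. For this reaction the median correction gives 24.4 kcal/mol, the computed barrier 24.7 kcal/mol: a gap of 0.3 kcal/mol, inside the margin.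

How often such an estimate holds was counted on some computed cases of the class; for further cases it may hold less often.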